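`COC(=O)[C:9]1=[CH:2]C[CH:5]=[CH:6]1.C[CH:4]=[O:7]`

Six atoms make up the ring in which the bonds change, C2, C9, C6, C5, O7 and C4, and the step as drawn is `COC(=O)[C:9]1=[CH:2]C[CH:5]=[CH:6]1.C[CH:4]=[O:7]>>COC(=O)[C:9]1=[CH:6][C@H:5]2C[C@@H:2]1[C@H:4](C)[O:7]2`. The step drawn here, read from left to right, is a hetero-Diels-Alder reaction of a diene with a heterodienophile.

Left side, two molecules. The diene `COC(=O)[C:9]1=[CH:2]C[CH:5]=[CH:6]1` is a five-membered carbon ring with C2-C9 and C6-C5 drawn double and C9-C6 drawn single; a methylene carbon links C2 and C5 to close that ring. Its ester group, a methyl ester, stands on C9, an inner carbon of the diene. The two diene ends are C2 and C5, each with one hydrogen. The partner `C[CH:4]=[O:7]` is acetaldehyde: C4 is the carbonyl carbon, with a methyl group and a hydrogen, O7 is the carbonyl oxygen, and C4-O7 is drawn double.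

Right side, one molecule, the bicycle `COC(=O)[C:9]1=[CH:6][C@H:5]2C[C@@H:2]1[C@H:4](C)[O:7]2`. C2-C4 is a new bond, joining carbon to carbon, and C5-O7 is a new bond, joining carbon to oxygen. Nothing is severed outright in the drawing. C4-O7 drops to a single bond, C2-C9 drops to a single bond, and C6-C5 drops to a single bond, while C9-C6 rises to a double bond. The methylene carbon is now a one-atom bridge between C2 and C5. The ester group is on a carbon of the new double bond. C2, C4 and C5 are drawn with defined configuration, and C4 carries its methyl group at one of these centres.

For both reaction energies the reactant side's energy is taken off the product side's: a difference between the separate, relaxed molecules of the two sides; in this class two molecules become one; everything here is at B3LYP-D3(BJ)/def2-SVP in the gas phase, the geometries and harmonic frequencies too; 298.15 K, every species an ideal gas at 1 atm. In electronic energy the reaction energy is -9.4 kcal/mol, in free energy 9.7 kcal/mol: this step's correction comes to +19.1 kcal/mol. The entropy term alone comes to +15.1 kcal/mol: the product is one molecule where two moved and turned freely, and that motion is now vibration; the rest of the correction, +4.0 kcal/mol, is zero-point energy and thermal enthalpy. Whatever the class, over 22,021 computed steps in which two molecules become one, the largest with 28 non-hydrogen atoms, the corrections centre on a median of +18.1 kcal/mol, with four in five between +16.1 kcal/mol and +19.7 kcal/mol; for a step whose class is not counted, that gives: electronic reaction energy plus 18.1 kcal/mol, margin 2.0 kcal/mol. The margin is too narrow for some kinds of joining, though, whose correction is only about 15 kcal/mol. Within the class, over 648 counted steps, the correction has its median at +18.7 kcal/mol; +17.1 kcal/mol to +19.4 kcal/mol holds four of five; the step told here stands inside that range. The reaction energy in free energy of a further step of this class is estimated by its electronic reaction energy plus 18.7 kcal/mol, the margin being 1.6 kcal/mol (how far that range reaches from its median); a margin here is on the correction alone, not on the reaction energy's own accuracy. Worked on this step, the rule by the count of molecules gives 8.7 kcal/mol; computed: 9.7 kcal/mol; 1.0 kcal/mol apart, inside the count's margin of 2.0 kcal/mol. The class's rule, worked likewise: -9.4 kcal/mol plus 18.7 kcal/mol gives 9.3 kcal/mol, 0.4 kcal/mol from the computed 9.7 kcal/mol, inside the class's margin of 1.6 kcal/mol; the nearer estimate is the class's.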